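A: The forecaster could see the two drawn structures, `C[C:3]1([NH:5][CH:1]=O)NC[CH2:4]1` and `[H]/[N:5]=[C:3](/C)NC[CH2:4][CH:1]=O`, the list of bonds that change, and the method. It could see nothing from the calculation itself.

B: What do the drawings alone say?

A: In the reactant C3 is a ring carbon of a four-membered ring. It bears a methyl group, the ring nitrogen, the ring methylene C4 and the nitrogen N5. N5 carries the formyl carbon C1. In the product the ring is open and the formyl group sits on C4. C4-C1 forms, C4-C3 breaks and C1-N5 breaks. C3-N5 rises to a double bond. The reacting atoms C1, N5, C3 and C4 make a ring of four at the transition state.

B: And how did the forecaster get from there to a barrier?

A: The forecaster reasoned that a shift of an acyl group through a four-atom cycle should be costly, because the forming and breaking bonds would be poorly aligned. It thought that part of the breaking bonds' strength should be paid before the new bond gives anything back. The forecaster argued that opening the small ring would help. It reasoned that the methyl group and the second nitrogen on C3 should support positive character there. The forecaster concluded that the barrier should lie below that of an unassisted shift.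

B: What about the position of the transition state?

A: The forecaster expected an energy release on ring opening and judged that the saddle point should be central. It pictured C1-N5 as noticeably stretched, and it pictured C4-C1 as still long.

B: Then whose numbers do we set against that?

A: That needs saying in full.

The RGD1 data set gives the saddle point and the energies: electronic energies at B3LYP-D3/TZVP in the gas phase, each side as the set optimised it. Ours, on the set's geometries, are the bond orders (Wiberg, IAO basis) and the IAO charges, at B3LYP-D3(BJ)/def2-SVP. The set assigned the saddle point to this reaction with a trained classifier, and it reports no path followed from it at a DFT level.

B: Geometry first. What does the four-atom ring look like?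

A: The calculation gives C4-C1 at 2.07 Å and C4-C3 at 2.20 Å and C1-N5 at 1.61 Å at the transition state.

B: And in bond orders?

A: The calculation gives a bond order of 0.45 for C4-C1, a bond order of 0.28 for C4-C3 and a bond order of 0.72 for C1-N5. For the bond that becomes the imine it gives a bond order of 1.15 for C3-N5.

B: How far has each bond come?

A: In shares of the change: C4-C1 has made 44% of its change in bond order, and C1-N5 has made 42% of its change in bond order. For the ring bond, C4-C3 has made 71% of its change in bond order. As an overall figure, on average the three forming and breaking bonds stand at 53% of their change in bond order.

B: Is there charge on the four atoms?

A: On the two carbons of the ring bond the calculation gives -0.40 e on C4 and 0.36 e on C3. On the other two it gives -0.47 e on N5 and 0.28 e on C1.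

B: Now the energies. How high is the climb?

A: The calculation gives a barrier above the reactant that comes to 75.5 kcal/mol.

B: And the two sides against each other?

A: It gives a reaction energy that comes to -10.3 kcal/mol. For the way back it gives an 85.8 kcal/mol reverse barrier above the product.

B: Item by item, then. The barrier?

A: On the height: the blind forecast of 42.0 kcal/mol for the barrier came out 33.5 kcal/mol too low.

B: The position of the saddle point?

A: On that: the blind forecast that the transition state would be central holds: the saddle point is central.

B: The forming bond?

A: On its length: the blind forecast of 2.20 Å for C4-C1 at the transition state came out 0.13 Å too long, which counts as a hit.

B: And the bond from the formyl carbon to nitrogen?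

A: On its length: the forecast of 1.90 Å for C1-N5 came out 0.29 Å too long.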